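Look at the reaction as drawn: `CC(C)O[C:1]([N-:6][N+:4]#[C:3]C)=[C:8](C)[CH3:2]>>CC(C)O/[C:1](=[N:6]/[N:4]=[CH:3]/C)[C:8](C)=[CH2:2]`. What sits at the reacting atoms of the reactant? C3 carries a methyl group and is triply bonded to N4. C2 is itself a methyl carbon, attached to C8, and C8 bears a second methyl group. C1, doubly bonded to C8, bears an isopropoxy group and N6.

The step drawn here, read from left to right, is a [1,6] shift of hydrogen from a methyl group, cis to the dipole on the far carbon of the vinyl group, to the nitrile carbon of an N-vinyl nitrile imine, giving an azine. This shift is one of two rival steps of this nitrile imine, and this calculation does not show it to beat the other, ring closure to a 4H-pyrazole; with an alkoxy group on its inner carbon the product has an azine's skeleton, but strictly it is a hydrazonate ester.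

What does each side hold? On the left you have an open chain with two formal charges, plus on N4 and minus on N6. On the right you have an open chain with no formal charges at all. Which bond is new? H2-C3 forms, and C3 now bears the former H2 and its methyl group. Which bond is gone? H2-C2 breaks: H2 passes from C2 to C3, and C2 is left as a methylene end. What happens to the drawn bonds between those two carbons? C2-C8 rises to a double bond. C8-C1 drops to a single bond. C1-N6 rises to a double bond. N4-C3 is triple on the left and double on the right.

Each reaction energy is taken between the reactant and the product, each at its lowest located minimum; one set of geometries, optimised at B3LYP-D3(BJ)/def2-SVP, serves both levels; all energies are electronic energies in the gas phase. From M06-2X/def2-TZVP to ωB97M-V/def2-TZVP this step's reaction energy goes from -29.1 kcal/mol to -33.3 kcal/mol, a shift of -4.2 kcal/mol. Among the 99 steps counted for this class, shifts run from -5.1 kcal/mol to -2.9 kcal/mol in eight cases of ten, with a median of -3.7 kcal/mol; this step is among those counted and lies inside that span. For a further step in this class, take 3.7 kcal/mol off its reaction energy at M06-2X/def2-TZVP to estimate the one at ωB97M-V/def2-TZVP; 1.4 kcal/mol is the margin, that span's farthest reach from its median; such a margin covers the move from one level to the other and says nothing of the error left at the second. On this step: -29.1 kcal/mol less 3.7 kcal/mol gives -32.8 kcal/mol; the calculation at ωB97M-V/def2-TZVP has -33.3 kcal/mol; the difference, 0.5 kcal/mol, is inside the margin; if the 3.7 kcal/mol is left out, the gap comes to 4.2 kcal/mol.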